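The bonds to be made and broken in `CC[B:5](CC)[CH2:9][C:4](COC(C)=O)=[O:3]>>CC[B:5](CC)[O:3][C:4](COC(C)=O)=[CH2:9]` are these: B5-O3 forms and B5-C9 breaks. On the left, boron is bonded to two ethyl groups and to the methylene carbon C9, and C9 is bonded to the carbonyl carbon C4. On the right, boron keeps both ethyl groups and is bonded to O3, while C9 has become a methylene end on C4. C9-C4 rises to a double bond and C4-O3 drops to a single bond. The side chain on C4, a methylene linked through oxygen to an acetyl group, is drawn alike on both sides.

The step drawn here, read from left to right, is a 1,3-shift of boron from carbon to oxygen in an alpha-boryl ketone.

Where do the structures of this path come from? The saddle point and the minima on both sides were optimised at B3LYP-D3(BJ)/def2-SVP. Two other levels, ωB97X-D/def2-SVP and PBE0-D3(BJ)/def2-TZVP, are single points on those structures. Their names give the order in which to take them: the basis set stays for the first, and functional and basis set both change for the second.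

How high is the barrier at each level, and how far apart do the numbers stand? To count any of this, a convention is needed: the level is B3LYP-D3(BJ)/def2-SVP in the gas phase, the energies are given in electronic energy and a barrier is counted from the reactant at its lowest located minimum, unless something else is named.

What does the first of the two levels do to the barrier? Going from B3LYP-D3(BJ)/def2-SVP to ωB97X-D/def2-SVP//B3LYP-D3(BJ)/def2-SVP, in electronic energy in the gas phase, moves the barrier, counted from the reactant at its lowest located minimum, by 0.6 kcal/mol: the two values count as about the same.

And what does the second do? Going from B3LYP-D3(BJ)/def2-SVP to PBE0-D3(BJ)/def2-TZVP//B3LYP-D3(BJ)/def2-SVP, in electronic energy in the gas phase, lowers the barrier, counted from the reactant at its lowest located minimum, by 3.2 kcal/mol.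

With the shifts settled, what are the barriers themselves, in the same order? The path from carbon-bound boron to oxygen-bound boron has a barrier that comes to 14.0 kcal/mol above the reactant at its lowest located minimum, in electronic energy at B3LYP-D3(BJ)/def2-SVP in the gas phase. Evaluated anew on those structures, the path has a barrier that comes to 13.4 kcal/mol above the reactant at its lowest located minimum, in electronic energy at ωB97X-D/def2-SVP//B3LYP-D3(BJ)/def2-SVP in the gas phase. The remaining level gives it a barrier that comes to 10.8 kcal/mol above the reactant at its lowest located minimum, in electronic energy at PBE0-D3(BJ)/def2-TZVP//B3LYP-D3(BJ)/def2-SVP in the gas phase.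

One question remains: how do the two ends of the path stand to each other, with B5-C9 on one side and B5-O3 on the other? The step carries a -15.5 kcal/mol reaction energy between the reactant and the product, each at its lowest located minimum, in electronic energy at B3LYP-D3(BJ)/def2-SVP in the gas phase. Next comes a -13.2 kcal/mol reaction energy between the reactant and the product, each at its lowest located minimum, in electronic energy at ωB97X-D/def2-SVP//B3LYP-D3(BJ)/def2-SVP in the gas phase. The third value is a -13.0 kcal/mol reaction energy between the reactant and the product, each at its lowest located minimum, in electronic energy at PBE0-D3(BJ)/def2-TZVP//B3LYP-D3(BJ)/def2-SVP in the gas phase.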